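What separates the loss of sulfur dioxide toward a Z-alkene from the loss toward an E-alkene?

I start with the ring. `C[C:6]1=[CH:5][CH2:4][S:8](=O)(=O)[C@H:1]1C` is a five-membered ring of four carbons and one sulfur. S8 carries two oxygens and is bonded to C4 and C1. C4 is a methylene. C5 carries one hydrogen and is double-bonded to C6. C6 bears a methyl group. C1 bears a methyl group and one hydrogen, and it is the one stereocentre. The other starting structure is `C[C:6]1=[CH:5][CH2:4][S:8](=O)(=O)[C@@H:1]1C`. The two drawings differ in the mark at C1 alone. They are mirror images, and either enantiomer can take either path.

Now the bonds. Two bonds break: C4-S8 and C1-S8. S8 leaves with its two oxygens as sulfur dioxide. C4-C5 rises to a double bond. C6-C1 rises to a double bond. C5-C6 drops to a single bond. The ring has opened into a chain with two double bonds.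

That list of bonds is identical on both paths. I am sure of that, and I move on to the fork itself. It lies in the name of the product. The Z-alkene path runs `C[C:6]1=[CH:5][CH2:4][S:8](=O)(=O)[C@H:1]1C>>C/[C:6]([CH:5]=[CH2:4])=[CH:1]/C.O=[S:8]=O`. The E-alkene path runs `C[C:6]1=[CH:5][CH2:4][S:8](=O)(=O)[C@@H:1]1C>>C/[C:6]([CH:5]=[CH2:4])=[CH:1]\C.O=[S:8]=O`. C6-C1 is the double bond that carries the name Z or E.

Three things are open. How high is each barrier? Which path has the lower one? At the transition state, how do the two carbon-sulfur bonds stand against each other?

I take each path as one step, from its reactant through one transition state to the two products. Both paths now need a height, and the convention comes in here: unless something else is named, an energy here is an electronic energy at ωB97M-V/def2-TZVP on geometries from B3LYP-D3(BJ)/def2-SVP in the gas phase, and a barrier is counted from the reactant at its lowest located minimum.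

I set the two paths side by side, and going from the E-alkene path to the Z-alkene path raises the barrier in electronic energy above the reactant at its lowest located minimum at ωB97M-V/def2-TZVP//B3LYP-D3(BJ)/def2-SVP in the gas phase by 5.1 kcal/mol, from 33.4 kcal/mol to 38.5 kcal/mol. The E-alkene path is favoured over the Z-alkene path, of the paths computed.

Next I ask what sets the two transition states apart. For that I need a measure of how the bonds and atoms stand at each saddle point. Bond orders are Wiberg bond orders in the IAO basis and charges are IAO charges, at B3LYP-D3(BJ)/def2-SVP.

Do the two breaking bonds and the atoms around them differ from one path to the other? The two paths are about the same in the share of its change in bond order that C4-S8 has made, the share of its change in bond order that C1-S8 has made, the charge on C4, the charge on C1 and the charge on S8, all at the transition state.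

I turn to the Z-alkene path alone and ask about its two breaking bonds. Which one has gone further? At the Z-alkene transition state, C4-S8 is further along than C1-S8.

Where along the path does the saddle point stand? The transition state is central in both paths.

Then the end points. Each path ends in sulfur dioxide and a chain with two double bonds, and the two chains carry different names. How do the two reaction energies stand? The E-alkene chain comes with a reaction energy on the E-alkene path of 19.2 kcal/mol in electronic energy between the separate, relaxed molecules of the two sides at ωB97M-V/def2-TZVP//B3LYP-D3(BJ)/def2-SVP in the gas phase. The Z-alkene chain comes with a reaction energy on the Z-alkene path of 19.7 kcal/mol in electronic energy between the separate, relaxed molecules of the two sides at ωB97M-V/def2-TZVP//B3LYP-D3(BJ)/def2-SVP in the gas phase. Side by side, the reaction energy in electronic energy between the separate, relaxed molecules of the two sides at ωB97M-V/def2-TZVP//B3LYP-D3(BJ)/def2-SVP in the gas phase on the E-alkene path, 19.2 kcal/mol, and that on the Z-alkene path, 19.7 kcal/mol, are about the same.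

One look remains, at the two barriers from the method that made the geometries. The reactant has a barrier on the E-alkene path of 19.8 kcal/mol in electronic energy above the reactant at its lowest located minimum at B3LYP-D3(BJ)/def2-SVP in the gas phase. The reactant has a barrier on the Z-alkene path of 23.7 kcal/mol in electronic energy above the reactant at its lowest located minimum at B3LYP-D3(BJ)/def2-SVP in the gas phase. Side by side, the barrier in electronic energy above the reactant at its lowest located minimum at B3LYP-D3(BJ)/def2-SVP in the gas phase on the Z-alkene path, 23.7 kcal/mol, is higher than that on the E-alkene path, 19.8 kcal/mol.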